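`CO[C:3](=[CH2:4])[O:6][CH2:8][C:9](c1ccncc1)=[CH2:2]`

The question is what exchanging the 4-pyridyl group on C9 for a propanoyl group does to the barrier and to the transition state of this rearrangement.

In `CO[C:3](=[CH2:4])[O:6][CH2:8][C:9](c1ccncc1)=[CH2:2]` a methoxy group and O6 sit on C3, which also carries the methylene end C4 through a double bond. O6 is bonded to the methylene C8, and C8 is joined to C9, which bears the 4-pyridyl ring and, through a double bond, the second methylene end C2. The propanoyl member, `CCC(=O)[C:9]([CH2:8][O:6][C:3](OC)=[CH2:4])=[CH2:2]`, has the same skeleton with the ketone carbonyl of the propanoyl group on C9. The two reactions are `CO[C:3](=[CH2:4])[O:6][CH2:8][C:9](c1ccncc1)=[CH2:2]>>CO[C:3]([CH2:4][CH2:2][C:9](c1ccncc1)=[CH2:8])=[O:6]` and `CCC(=O)[C:9]([CH2:8][O:6][C:3](OC)=[CH2:4])=[CH2:2]>>CCC(=O)[C:9](=[CH2:8])[CH2:2][CH2:4][C:3](OC)=[O:6]`. C4-C2 forms and O6-C8 breaks in the same step, and C3 ends up as the carbon of an ester group. The products are `[CH2:8]=[C:9]([CH2:2][CH2:4][C:3](=[O:6])OC)c1ccncc1` and `[CH2:8]=[C:9]([CH2:2][CH2:4][C:3](=[O:6])OC)C(=O)CC`. The varied group stands on C9, an atom that keeps its three neighbours, next to both C2 and C8.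

The forecaster reasoned that C9 would stay trigonal throughout, with a conjugating group there keeping its conjugation. It reasoned that the effect of the group would have to come from how it handled the partial charge developing on the allyl fragment as O6-C8 loosened. The forecaster mistakenly pictured a propanoyl group taking up that charge across its carbonyl, though such a charge sits on the ends of the allyl fragment and does not spread into a group on the middle carbon, C9. Within that same picture, the forecaster judged the 4-pyridyl group a weaker acceptor, with its help spread across the ring. The forecaster expected the propanoyl member to have the lower barrier and guessed the size of the gap between the two.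

Unless something else is named, barriers are counted from the reactant at its lowest located minimum and given in electronic energy, in the gas phase, at ωB97M-V/def2-TZVP//B3LYP-D3(BJ)/def2-SVP. Each member's transition state is a boat; the chair paths are not compared here. The blind forecast that the propanoyl member would have the lower barrier holds: the barrier in electronic energy above the reactant at its lowest located minimum at ωB97M-V/def2-TZVP//B3LYP-D3(BJ)/def2-SVP in the gas phase for the 4-pyridyl member, 25.9 kcal/mol, is higher than that for the propanoyl member, 22.3 kcal/mol. On the size of the difference, the blind forecast of 1.5 kcal/mol for the gap by which the propanoyl member would lie below the other, both barriers taken in electronic energy above the reactant at its lowest located minimum at ωB97M-V/def2-TZVP//B3LYP-D3(BJ)/def2-SVP in the gas phase, came out 2.1 kcal/mol too small. Across the pair, the barrier in electronic energy above the reactant at its lowest located minimum at ωB97M-V/def2-TZVP//B3LYP-D3(BJ)/def2-SVP in the gas phase of the propanoyl member lies 3.6 kcal/mol below that of the 4-pyridyl member. The same structures carry a second pair of barriers: the barrier in electronic energy above the reactant at its lowest located minimum at B3LYP-D3(BJ)/def2-SVP in the gas phase for the propanoyl member, 16.8 kcal/mol, is lower than that for the 4-pyridyl member, 21.3 kcal/mol.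

Now to each transition state, starting at C2, the carbon bonded to C9 where the new bond closes. The calculation finds that C4-C2 at the transition state of the propanoyl member, 2.27 Å, is shorter than that bond at the transition state of the 4-pyridyl member, 2.43 Å. The bond that breaks stands one atom from the group as well, at C8: O6-C8 at the transition state of the 4-pyridyl member, 1.80 Å, is longer than that bond at the transition state of the propanoyl member, 1.72 Å.

Bond orders are Wiberg bond orders in the IAO basis, at B3LYP-D3(BJ)/def2-SVP. For the progress of the two bonds, the mean share of their change in bond order that the two forming and breaking bonds have made at the transition state of the 4-pyridyl member, 37%, and that at the transition state of the propanoyl member, 36%, are about the same. The transition state is early in both members. As to how evenly they change, the synchronicity at the transition state of the propanoyl member, 0.99, is larger than that at the transition state of the 4-pyridyl member, 0.79. At the transition state of the propanoyl member, C4-C2 and O6-C8 are about equally far along. At the end of the step, the reaction energy in electronic energy between the reactant and the product, each at its lowest located minimum at ωB97M-V/def2-TZVP//B3LYP-D3(BJ)/def2-SVP in the gas phase for the 4-pyridyl member, -37.2 kcal/mol, and that for the propanoyl member, -37.5 kcal/mol, are about the same.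

Does the C4-C2 distance at the transition state go along with the barrier here?

In this pair the lower barrier in electronic energy above the reactant at its lowest located minimum at ωB97M-V/def2-TZVP//B3LYP-D3(BJ)/def2-SVP in the gas phase goes with the shorter C4-C2 distance at the transition state.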